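What changes in this step, bond by bond, and what sits at each reacting atom?

Start from the drawing: `C/[CH:9]=[CH:8]/[CH2:7][O:6][C:2]#[N:4]>>C[C@@H:9]([CH:8]=[CH2:7])[N:4]=[C:2]=[O:6]`. The step drawn here, read from left to right, is a [3,3]-sigmatropic rearrangement of an allylic cyanate or thiocyanate to an isocyanate or isothiocyanate.

Take the reacting atoms of the reactant `C/[CH:9]=[CH:8]/[CH2:7][O:6][C:2]#[N:4]` one at a time, from the carbon end. C9 carries a methyl group and one hydrogen, and a double bond joins it to C8, which carries one hydrogen. That double bond is drawn trans: the methyl group on C9 and the atom C7 on C8 stand across it from each other. C7 is a methylene carbon with two hydrogens, and it links C8 to the oxygen O6. O6 has two single bonds, one to C7 and one to C2. C2 carries no hydrogen; it is the carbon of the cyano group, joined by a triple bond to N4, a terminal nitrogen with no other substituent. The six atoms C9, C8, C7, O6, C2 and N4 thus form an open chain, and its two ends, C9 and N4, are the atoms that must meet.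

One bond forms and one breaks: the new bond N4-C9 forms, and O6-C7 breaks. The other four bonds change in order. C2-O6 rises to a double bond, and N4-C2 drops from a triple bond to a double bond. C7-C8 rises to a double bond, and C8-C9 drops to a single bond. At the saddle point the reacting atoms form a ring of six atoms.

The product is `[CH2:7]=[CH:8][C@H:9](C)[N:4]=[C:2]=[O:6]`. C2 stands between two double bonds in the new isocyanate group, and C7 is the methylene end of a new vinyl group. C9 bears four different groups: methyl, hydrogen, that vinyl group through C8, and the isocyanate group through N4. It is a stereocentre, drawn with one configuration.

In this class one molecule passes through the saddle point; level, geometries and harmonic frequencies: B3LYP-D3(BJ)/def2-SVP, gas phase; both barriers count from the reactant at its lowest located minimum. Added here is the change in zero-point energy, the energy that a molecule's vibrations keep even at absolute zero. In electronic energy 13.3 kcal/mol, with zero-point energy 12.1 kcal/mol: this reaction's correction comes to -1.2 kcal/mol. In the 168 reactions counted for this class the median correction is -0.9 kcal/mol, four in five from -1.4 kcal/mol to -0.6 kcal/mol. For a further reaction of the class: its electronic barrier less 0.9 kcal/mol, margin 0.5 kcal/mol: enough in at least four of five counted reactions. Here: 13.3 kcal/mol less 0.9 kcal/mol leaves 12.4 kcal/mol, against 12.1 kcal/mol computed: 0.3 kcal/mol apart, inside the margin.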